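A furan ring and an aldehyde: the forecaster thought at once of a cycloaddition, with the ring as the four-carbon unit and the carbon-oxygen double bond as the two-atom unit. I want to follow that thought before I look at anything computed.

I start with the names. Partner A is `CO[c:4]1[cH:2][cH:9][cH:7]o1`, which bears C2, C4, C7 and C9, and partner B is `[O:1]=[CH:8]c1cccs1`, which bears O1 and C8. The whole change reads `CO[c:4]1o[cH:7][cH:9][cH:2]1.c1csc([CH:8]=[O:1])c1>>CO[C@@:4]12O[C@@H:7]([CH:9]=[CH:2]1)[C@@H:8](c1cccs1)[O:1]2`. The drawing tells me what has to happen. C7-C8 forms. C4-O1 forms. C9-C2 rises to a double bond. C7-C9 drops to a single bond, and C2-C4 drops to a single bond. C8-O1 drops to a single bond. C4 carries the methoxy group and sits next to the ring oxygen. C7 sits on the other side of that ring oxygen. C8 carries the thiophene ring. In the product C4 holds three oxygen atoms: the methoxy oxygen, the old ring oxygen and O1.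

Now the forecaster's reasoning. The forecaster reasoned that the methoxy group pushes electron density into the ring and that this density gathers at C7. It reasoned that C8 would be the electrophilic end of the carbonyl group. From this the forecaster expected the carbon-carbon contact to be the tighter of the two at the saddle point. The forecaster argued that positive charge building at C4 would be steadied by the ring oxygen and by the methoxy group, so that O1 could stay at a longer distance. On the barrier, the forecaster reasoned that the furan would have to give up its cyclic conjugation and that the carbonyl group would be a middling two-atom unit. It thought that the methoxy donation should ease the climb somewhat. On the look of the saddle point, the forecaster pictured one bond advanced and the other only starting, and it judged that the overall position would be central.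

That is the forecast. I commit to it and go to the calculation, item by item.

Geometry comes before anything else. The reacting atoms form a ring of six atoms at the transition state, and the approach is endo. The optimised saddle point has a single imaginary frequency of 396i cm-1. I take the carbon-carbon contact now: the structure shows C7-C8 measuring 1.83 Å at the transition state. On that distance, the forecast of 2.05 Å for C7-C8 came out 0.22 Å too long. For scale I note C7-C8 measuring 1.58 Å at the product end of the path.

Next the carbon-oxygen contact. Here I find C4-O1 measuring 2.08 Å at the transition state. The forecast of 2.50 Å for C4-O1 came out 0.42 Å too long. At the far end the calculation has C4-O1 measuring 1.47 Å at the product end of the path.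

How far along is each bond? I need a definition: by bond order is meant the Wiberg bond order in the IAO basis, by charge the IAO charge, at B3LYP-D3(BJ)/def2-SVP. With that settled, C7-C8 stands at 67% of its change in bond order at the transition state, and C4-O1 stands at 33% of its change in bond order. Averaging is done for me: the two forming bonds have made 50% of their change in bond order on average. As for where the saddle point lies between the two ends, the blind forecast that the transition state would be central holds: this is a central transition state.

I also want the flow of charge between the two molecules. In the computed structure, partner A has given up 0.39 e of charge at the transition state. The orbital energies belong beside it: the gap from the HOMO of partner B to the LUMO of partner A at B3LYP-D3(BJ)/def2-SVP, 7.7 eV, is larger than the gap from the HOMO of partner A to the LUMO of partner B at B3LYP-D3(BJ)/def2-SVP, 3.4 eV.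

What remains is the height. I fix the convention for energies: the level is ωB97X-D/def2-TZVP//B3LYP-D3(BJ)/def2-SVP in the gas phase and the energies are given in electronic energy, unless something else is named; a barrier is counted from the separated molecules. The balance between the two sides is a 3.5 kcal/mol reaction energy in electronic energy between the separate, relaxed molecules of the two sides at ωB97X-D/def2-TZVP//B3LYP-D3(BJ)/def2-SVP in the gas phase. The climb itself is a barrier in electronic energy above the separated molecules at ωB97X-D/def2-TZVP//B3LYP-D3(BJ)/def2-SVP in the gas phase that comes to 20.5 kcal/mol. Set against this number, the blind forecast of 20.0 kcal/mol for the barrier in electronic energy above the separated molecules at ωB97X-D/def2-TZVP//B3LYP-D3(BJ)/def2-SVP in the gas phase came out 0.5 kcal/mol too low, which counts as a hit. This step's reaction energy is better taken from ωB97M-V/def2-TZVP, which on the same geometries gives -2.4 kcal/mol. Whether the step is uphill or downhill therefore depends on the level.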